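Bonds to make and break in `C[C:3](=O)[O:7]/[C:1](C)=[CH:8]\[C:4](c1ccncc1)=[O:9]>>C[C:3](=O)[O:9]/[C:4](c1ccncc1)=[CH:8]\[C:1](C)=[O:7]`: O9-C3 has to form and O7-C3 has to break. The step drawn here, read from left to right, is a 1,5-shift of an acyl group between the two oxygens of an enol ester of a 1,3-dicarbonyl compound.

Now the reactant, atom by atom. C3 is the carbonyl carbon of an acetyl group: it carries a methyl group and its own doubly bonded oxygen, and its remaining single bond goes to O7. O7 is the ester oxygen, and its other bond goes to C1. C1 carries a methyl group and is doubly bonded to C8. C8 carries one hydrogen and is singly bonded to C4. C4 is a ketone carbon, doubly bonded to O9, and its remaining bond goes to a pyridine ring, at the ring carbon opposite the nitrogen. As drawn, O7 and C4 stand on the same side of the double bond between C1 and C8. Worth keeping in mind: the chain O7, C1, C8, C4, O9 runs from the oxygen bearing the acetyl group to the oxygen that takes it up. The pyridine ring, both methyl groups and the hydrogen on C8 have no bond on the list of changes.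

Along that chain, C1-O7 rises to a double bond and C4-C8 rises to a double bond, while O9-C4 drops to a single bond and C8-C1 drops to a single bond. New in the product: O9 bears the acetyl group, C4 bears O9 and the pyridine ring, and C1 is the carbonyl carbon of a methyl ketone, with O7 as its oxygen.

On geometries from B3LYP-D3(BJ)/def2-SVP throughout: electronic energies in the gas phase, with barriers from the reactant at its lowest located minimum. The barrier of this step: 12.0 kcal/mol at B3LYP-D3(BJ)/def2-SVP; 11.7 kcal/mol at B3LYP-D3(BJ)/def2-TZVP; the move, -0.3 kcal/mol. The 160 steps of its class computed alike show -0.1 kcal/mol in the median for that change, eight of ten between -0.5 kcal/mol and +0.7 kcal/mol: this step lies inside that span. The class's median move, -0.1 kcal/mol, is small: what counts on a next step of this class computed alike is the allowance: the barrier at B3LYP-D3(BJ)/def2-SVP with the median added came within 0.8 kcal/mol of the barrier at B3LYP-D3(BJ)/def2-TZVP in eight of ten or more of these steps. Tried on this step: 11.9 kcal/mol expected, 11.7 kcal/mol found at B3LYP-D3(BJ)/def2-TZVP: off by 0.2 kcal/mol, inside the allowance.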